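What can be said before any energy is known? Start with the drawing. The azide `[N-:6]=[N+:4]=[N:2]c1ccc(F)cc1` has three nitrogens in a row: N2 holds the fluorinated aryl ring, N4 stands in the middle, and N6 at the end holds no group at all. The alkyne `C[C:9]#[C:5]Br` has a bromine on C5 and a methyl group on C9.

Which nitrogen meets which carbon? Two pairings are open, and each closes a five-membered ring. On the bromo-bearing carbon at substituted nitrogen path, the new bonds are N2-C5 and N6-C9, and the product is `C[c:9]1[n:6][n:4][n:2](-c2ccc(F)cc2)[c:5]1Br`. On the bromo-bearing carbon at terminal nitrogen path, the new bonds are N2-C9 and N6-C5, and the product is `Cc1c(Br)nnn1-c1ccc(F)cc1`. In the former product the bromine stands on the ring carbon beside the aryl-bearing nitrogen; in the latter the methyl group stands there. The drawing alone leaves open how high either barrier stands.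

What would a forecaster make of these ends, with only the structures in hand? The forecaster mistook the terminal nitrogen N6 for the nucleophilic end, which in an azide is the substituted nitrogen. It likewise mistook the substituted nitrogen N2 for the more electrophilic end, which is in fact the terminal nitrogen. The forecaster argued that bromine would polarize the triple bond and that C9 would be the carbon nucleophiles prefer to approach. It judged that matching these ends, as it had assigned them, would pair N6 with C9 and N2 with C5. The forecaster thought that bromine beside the aryl-bearing nitrogen would bring a small penalty. The forecaster expected that the bromo-bearing carbon at substituted nitrogen path would have the lower barrier.

The level is ωB97M-V/def2-TZVP//B3LYP-D3(BJ)/def2-SVP in the gas phase and the energies are given in electronic energy, unless something else is named; a barrier is counted from the separated molecules. Now the barriers: the blind forecast that the bromo-bearing carbon at substituted nitrogen path would have the lower barrier does not hold: the barrier in electronic energy above the separated molecules at ωB97M-V/def2-TZVP//B3LYP-D3(BJ)/def2-SVP in the gas phase on the bromo-bearing carbon at substituted nitrogen path, 21.1 kcal/mol, and that on the bromo-bearing carbon at terminal nitrogen path, 21.3 kcal/mol, are about the same.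

What has to be known next is how far the forming bonds have come at each saddle point. By bond order is meant the Wiberg bond order in the IAO basis, by charge the IAO charge, at B3LYP-D3(BJ)/def2-SVP. N2-C5 has covered 20% of the way to its product bond order at the transition state of the bromo-bearing carbon at substituted nitrogen path, and N6-C9 has covered 22% of the way to its product bond order. Does one of the two bonds run in front on this path? At the transition state of the bromo-bearing carbon at substituted nitrogen path, N6-C9 and N2-C5 are about equally far along. The same question goes to the other pairing. N2-C9 has covered 19% of the way to its product bond order at the transition state of the bromo-bearing carbon at terminal nitrogen path, and N6-C5 has covered 23% of the way to its product bond order. At the transition state of the bromo-bearing carbon at terminal nitrogen path, N6-C5 and N2-C9 are about equally far along. And where along the way does each saddle point lie? The transition state is early in both paths.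

How far apart, then, do the two barriers stand? The barrier in electronic energy above the separated molecules at ωB97M-V/def2-TZVP//B3LYP-D3(BJ)/def2-SVP in the gas phase of the bromo-bearing carbon at terminal nitrogen path and that of the bromo-bearing carbon at substituted nitrogen path lie 0.2 kcal/mol apart, which counts as about the same. The bromo-bearing carbon at substituted nitrogen path and the bromo-bearing carbon at terminal nitrogen path lie too close to name a winner.

Do the reacting atoms carry different charges at the two saddle points? Begin with the azide ends. The charge on N2 at the transition state of the bromo-bearing carbon at substituted nitrogen path, -0.18 e, and that at the transition state of the bromo-bearing carbon at terminal nitrogen path, -0.20 e, are about the same. The charge on N6 at the transition state of the bromo-bearing carbon at terminal nitrogen path, -0.12 e, is more positive than that at the transition state of the bromo-bearing carbon at substituted nitrogen path, -0.15 e. Now the alkyne carbons, whose partners the two pairings swap. The calculation assigns a charge of -0.19 e on C5 at the transition state of the bromo-bearing carbon at substituted nitrogen path, beside a charge of -0.03 e on C9. The other pairing shows a charge of -0.20 e on C5 at the transition state of the bromo-bearing carbon at terminal nitrogen path, beside a charge of -0.01 e on C9.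

And what lies at the end of each path, once the ring has closed? The reaction energy in electronic energy between the separate, relaxed molecules of the two sides at ωB97M-V/def2-TZVP//B3LYP-D3(BJ)/def2-SVP in the gas phase on the bromo-bearing carbon at substituted nitrogen path, -72.8 kcal/mol, is higher than that on the bromo-bearing carbon at terminal nitrogen path, -74.7 kcal/mol.

One question remains: what do the barriers come to at the level used for the geometries? The barrier in electronic energy above the separated molecules at B3LYP-D3(BJ)/def2-SVP in the gas phase on the bromo-bearing carbon at substituted nitrogen path, 15.3 kcal/mol, and that on the bromo-bearing carbon at terminal nitrogen path, 16.1 kcal/mol, are about the same.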